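Notes to self on the fluoro allyl vinyl ether case, forecast against calculation.

On seeing `F/[CH:9]=[CH:8]\[CH2:3][O:7][CH:2]=[CH2:1]` go to `F[C@@H:9]([CH2:1][CH:2]=[O:7])[CH:8]=[CH2:3]`, the forecaster thought of a rearrangement of an allyl vinyl ether passing through a chair of six reacting atoms. What the drawings show: C1-C9 forms and O7-C3 breaks. C2-O7 rises to a double bond, and so the vinyl ether end becomes an aldehyde. C3-C8 rises to a double bond, while C1-C2 drops to a single bond and C8-C9 drops to a single bond. The fluorine sits on C9, the carbon that takes the new bond to C1 and ends up as the stereocentre of the product.

For the barrier, the forecaster reasoned that the fluorine on C9 would pull electrons away from the allyl part. It thought this should slightly disfavour the positive character that it expected on that fragment as the carbon-oxygen bond opens. The forecaster also argued that fluorine would add nothing in size, so the barrier should stay close to that of the parent compound, perhaps a touch above it. The forecaster judged that the vinyl end, carrying no substituent, would do nothing to speed up the carbon-carbon bond. Whichever position the fluorine takes in the chair, the forecaster expected a barrier in the usual range for a thermal rearrangement of this type.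

For the geometry, the forecaster pictured a saddle point in which both bonds change in a fairly even way, with the carbon-oxygen bond expected to be somewhat further gone than the carbon-carbon bond. That reasoning should give a long forming contact and a moderately stretched breaking bond. On position, the forecaster reasoned that energy would be released, which should pull the saddle point toward the reactant side. Its final guess for the position was nonetheless a central transition state.

Now what the calculation has, geometry before energy. The optimised saddle point is a chair, a ring of six reacting atoms, with a single imaginary frequency of 464i cm-1. Along the new carbon-carbon contact it has a C1-C9 distance of 2.33 Å at the transition state, on the way to a C1-C9 distance of 1.53 Å at the product end of the path. The blind forecast of 2.25 Å for C1-C9 at the transition state was 0.08 Å too short, which counts as a hit. The ether bond starts with an O7-C3 distance of 1.42 Å at the reactant end of the path, and the saddle point shows an O7-C3 distance of 1.93 Å at the transition state. For that stretched bond, the forecast of 1.95 Å for O7-C3 was 0.02 Å too long, which counts as a hit.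

A convention to keep straight when I reread this: bond orders are Wiberg bond orders in the IAO basis and charges are IAO charges. The saddle point carries a C1-C9 bond order of 0.31 at the transition state and an O7-C3 bond order of 0.43. Around the rest of the ring I note a C2-O7 bond order of 1.40, a C3-C8 bond order of 1.39 and a C1-C2 bond order of 1.51, and the remaining edge has a C8-C9 bond order of 1.48. Also worth writing down for the ring is a synchronicity of 0.73 at the transition state.

Energy conventions next: unless something else is named, an energy here is an electronic energy at B3LYP-D3(BJ)/def2-SVP in the gas phase, and a barrier is counted from the reactant at its lowest located minimum. For the overall change, the computed result is a reaction energy of -17.7 kcal/mol in electronic energy between the separate, relaxed molecules of the two sides at B3LYP-D3(BJ)/def2-SVP in the gas phase. The climb to the chair comes out as a 28.6 kcal/mol barrier in electronic energy above the reactant at its lowest located minimum at B3LYP-D3(BJ)/def2-SVP in the gas phase. The blind forecast of 28.0 kcal/mol for the barrier in electronic energy above the reactant at its lowest located minimum at B3LYP-D3(BJ)/def2-SVP in the gas phase was 0.6 kcal/mol too low, which counts as a hit.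

What remains is where the saddle point lies along the path. In terms of progress, C1-C9 stands at 31% of its change in bond order at the transition state, and O7-C3 stands at 54% of its change in bond order. For the pair, on average the two forming and breaking bonds stand at 43% of their change in bond order. Regarding position, the blind forecast that the transition state would be central holds: this is a central transition state.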